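On the board we have `o1[cH:6][cH:5][cH:1][cH:2]1.CNC(=O)[CH:3]=[CH2:8]>>CNC(=O)[C@@H:3]1[C@@H:2]2O[C@@H:6]([CH:5]=[CH:1]2)[CH2:8]1`. On the left, C2 and C6 are each bonded to the ring oxygen of the five-membered ring, and C1 and C5 link them through carbon. On the alkene, C3 carries the methylcarbamoyl group, and C8 is a methylene end.

The step drawn here, read from left to right, is a Diels-Alder reaction.

We draw two new bonds, C6-C8 and C2-C3. C5-C1 rises to a double bond, while C6-C5, C1-C2 and C8-C3 each drop to a single bond. The ring oxygen ends up as a bridge between C2 and C6. The path on our board runs through the exo transition state, with the reacting atoms in a ring of six atoms.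

What would one expect from these structures alone? The forecaster reasoned that the methylcarbamoyl group would be a weak activator of the alkene. It argued that the ring on the left would give up its ring stabilisation on the way up. The barrier should carry both of these costs. For the overall energy, the forecaster argued that two strong sigma bonds would replace two pi bonds. It thought that the lost ring stabilisation and the new bicyclic frame would eat into that gain. The step should still be exothermic on that reckoning.

We turn to energies: what follows is electronic energy at ωB97M-V/def2-TZVP on geometries from B3LYP-D3(BJ)/def2-SVP in the gas phase, with each barrier counted from the separated molecules, wherever nothing else is named. How high is the saddle point? The calculation places it at a barrier of 20.5 kcal/mol at ωB97M-V/def2-TZVP//B3LYP-D3(BJ)/def2-SVP in the gas phase, in electronic energy, above the separated molecules. The blind forecast of 19.0 kcal/mol for the barrier in electronic energy above the separated molecules at ωB97M-V/def2-TZVP//B3LYP-D3(BJ)/def2-SVP in the gas phase proved 1.5 kcal/mol too low, which counts as a hit.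

Now we walk through the kinds of energy. Zero-point energy comes in with a barrier of 21.9 kcal/mol at ωB97M-V/def2-TZVP//B3LYP-D3(BJ)/def2-SVP in the gas phase, in electronic energy with zero-point energy, above the separated molecules. For enthalpy we write down a barrier of 21.2 kcal/mol at ωB97M-V/def2-TZVP//B3LYP-D3(BJ)/def2-SVP in the gas phase, in enthalpy, above the separated molecules.

Free energy is the next kind. The free energy of activation is the free energy of the saddle point minus that of the separated molecules, each with its thermal and entropy terms included. The harmonic treatment gives a barrier of 34.5 kcal/mol at ωB97M-V/def2-TZVP//B3LYP-D3(BJ)/def2-SVP in the gas phase, in free energy (harmonic, 1 atm), above the separated molecules. With the low modes after Grimme, the saddle point stands at a barrier of 34.8 kcal/mol at ωB97M-V/def2-TZVP//B3LYP-D3(BJ)/def2-SVP in the gas phase, in free energy (low modes after Grimme, 1 atm), above the separated molecules. Last comes the standard state, where the harmonic treatment gives a barrier of 32.6 kcal/mol at ωB97M-V/def2-TZVP//B3LYP-D3(BJ)/def2-SVP in the gas phase, in free energy (harmonic, 1 M), above the separated molecules. The low-mode treatment at that standard state gives a barrier of 32.9 kcal/mol at ωB97M-V/def2-TZVP//B3LYP-D3(BJ)/def2-SVP in the gas phase, in free energy (low modes after Grimme, 1 M), above the separated molecules.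

Now the level of theory: one set of structures, the saddle point and the minima on both sides as optimised at B3LYP-D3(BJ)/def2-SVP, gives a barrier in electronic energy above the separated molecules in the gas phase of 17.2 kcal/mol at B3LYP-D3(BJ)/def2-SVP, 24.0 kcal/mol at B3LYP/6-31G(d), 15.8 kcal/mol at PBE0-D3(BJ)/def2-TZVP, 21.1 kcal/mol at ωB97X-D/6-311+G(d,p) and 20.5 kcal/mol at ωB97M-V/def2-TZVP. Taking them one at a time, from B3LYP-D3(BJ)/def2-SVP to B3LYP/6-31G(d)//B3LYP-D3(BJ)/def2-SVP the barrier, counted from the separated molecules, rises by 6.8 kcal/mol; both barriers are in electronic energy in the gas phase. Next, from B3LYP-D3(BJ)/def2-SVP to ωB97X-D/6-311+G(d,p)//B3LYP-D3(BJ)/def2-SVP the barrier, counted from the separated molecules, rises by 3.9 kcal/mol; both barriers are in electronic energy in the gas phase. And from B3LYP-D3(BJ)/def2-SVP to PBE0-D3(BJ)/def2-TZVP//B3LYP-D3(BJ)/def2-SVP the barrier, counted from the separated molecules, falls by 1.4 kcal/mol; both barriers are in electronic energy in the gas phase.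

Where does the step lead? The path ends on a -8.2 kcal/mol reaction energy at ωB97M-V/def2-TZVP//B3LYP-D3(BJ)/def2-SVP in the gas phase, in electronic energy, between the minima at the two ends of the path. The geometry's own level gives a -2.1 kcal/mol reaction energy at B3LYP-D3(BJ)/def2-SVP in the gas phase, in electronic energy, between the minima at the two ends of the path. We also have a -15.9 kcal/mol reaction energy at ωB97M-V/def2-TZVP//B3LYP-D3(BJ)/def2-SVP in the gas phase, in electronic energy, between the separate, relaxed molecules of the two sides. The blind forecast of -12.0 kcal/mol for the reaction energy in electronic energy between the separate, relaxed molecules of the two sides at ωB97M-V/def2-TZVP//B3LYP-D3(BJ)/def2-SVP in the gas phase proved 3.9 kcal/mol too high.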